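`CO[C:4]1=[C:5](O[Si](C)(C)C)[CH2:6][S:9](=O)(=O)[CH2:8]1`

Start with what sits on the reacting atoms. C4 carries a methoxy group, and its neighbour C5, joined to it by a double bond, carries a trimethylsilyloxy group. C6 stands next to C5 and C8 stands next to C4: these two are methylene carbons, and each of them is bonded to S9, a sulfur that bears two oxygens. What do you get when you join these atoms up? The reactant is a five-membered ring of four carbons and one sulfur. Here is the whole reaction, with the labels on the reacting atoms: `CO[C:4]1=[C:5](O[Si](C)(C)C)[CH2:6][S:9](=O)(=O)[CH2:8]1>>CO[C:4]([C:5](O[Si](C)(C)C)=[CH2:6])=[CH2:8].O=[S:9]=O`. What happens to the sulfur? On the right you find it alone with its two oxygens, as `O=[S:9]=O`, so both of its ring bonds are gone: C6-S9 breaks and C8-S9 breaks, in the same step. And the four carbons? They stay joined as one open chain, the diene `[CH2:8]=[C:4](OC)[C:5](=[CH2:6])O[Si](C)(C)C`. Read the two sides against each other and you see that C6-C5 rises to a double bond, C4-C8 rises to a double bond and C5-C4 drops to a single bond. So two bonds break, three change their order, and the ring is gone.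

Each number in a solvent rests on single points at the gas-phase geometries, in electronic energy at B3LYP-D3(BJ)/def2-SVP, and is set against the gas phase; the barrier is counted from the minimum at the reactant end of the path; up to 0.5 kcal/mol counts as about the same. The calculation gives the loss of S9 with its two oxygens a barrier of 15.7 kcal/mol in the gas phase. The methoxy group on C4 and the trimethylsilyloxy group on C5 stay in place through this step. In the conductor-like model acetonitrile raises the barrier by 0.5 kcal/mol and toluene raises it by 0.4 kcal/mol: both count as about the same as in the gas phase. S9 leaves with both of its oxygens, and C6 and C8 end as the methylene ends of the diene. In SMD acetonitrile raises the barrier by 0.5 kcal/mol and toluene raises it by 0.6 kcal/mol: the first counts as about the same as in the gas phase. You can trace the chain of the diene from C6 through C5 and C4 to C8. Which of the two continuum models is used, the conductor-like one or SMD, moves the barrier by no more than 0.5 kcal/mol for either solvent. The charges are IAO charges. The labelled atoms are the ring atoms as drawn, C4, C5, C6, C8 and S9: at them C6-S9 and C8-S9 break, C6-C5 and C4-C8 rise to double bonds, and C5-C4 drops to a single bond. At the transition state the labelled atoms bear 0.44 e less charge, signs aside, than at the reactant end of the path. Of every 100 steps computed alike whose labelled atoms bear over 0.10 e less charge, signs aside, at the transition state, acetonitrile in the conductor-like model lowers the barrier in 31, leaves it about the same in 35 and raises it in 34: this step is one of the 35 with about the same barrier; in SMD acetonitrile leaves this step's barrier about the same. On the same geometries the more reliable ωB97M-V/def2-TZVP gives this step a gas-phase barrier of 30.9 kcal/mol.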